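In `COC(=O)[c:3]1nc[cH:7][n:2][n:4]1` the methyl ester group sits on C3, which is bonded to N4 and to the unlabelled ring nitrogen; C7 carries a hydrogen and is bonded to N2 and to an unlabelled ring carbon. In `Cl[C:6]#[CH:9]` chlorine sits on C6 and hydrogen on C9. The whole step is drawn as `COC(=O)[c:3]1nc[cH:7][n:2][n:4]1.Cl[C:6]#[CH:9]>>COC(=O)[c:3]1nc[cH:7][c:6](Cl)[cH:9]1.[N:2]#[N:4]`. As drawn, from left to right, this step is a Diels-Alder reaction of a triazine or pyridazine with an alkyne in which dinitrogen leaves in the same kinetic step. From the saddle point the path followed at this level leads down to the aromatic ring and dinitrogen and passes the bicyclic adduct's geometry without stopping at a minimum.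

The left side holds a triazine, a six-membered ring with three nitrogens that carries a methyl ester group, and an alkyne with chlorine at one end. The right side holds a pyridine, a six-membered ring with one nitrogen that carries a methyl ester group and a chlorine, and dinitrogen. C3-C9 and C7-C6 are the new bonds on the product side, and C3-N4 and N2-C7 are gone. N2 and N4, bonded to each other in the triazine ring, leave it as the dinitrogen molecule, drawn with a triple bond between them. C6 and C9, joined by a triple bond in the alkyne, become adjacent ring atoms of the pyridine. C9, with its hydrogen, stands next to the ester-bearing C3, and C6, with its chlorine, stands next to C7.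

The comparison is of electronic energies in the gas phase; each reaction energy is taken between the separate, relaxed molecules of the two sides; the geometries come from B3LYP-D3(BJ)/def2-SVP and stay the same at both levels. For this step the calculation gives a reaction energy of -112.6 kcal/mol at M06-2X/def2-TZVP and of -114.1 kcal/mol at ωB97M-V/def2-TZVP: the reaction energy shifts by -1.5 kcal/mol. Among the 156 steps counted for this class, the shift has its median at -1.3 kcal/mol; -2.0 kcal/mol to -0.8 kcal/mol holds eight of ten; this step, one of those counted, lies inside that span. On a further step of the class, the reaction energy at ωB97M-V/def2-TZVP is estimated as the one at M06-2X/def2-TZVP less 1.3 kcal/mol, give or take 0.7 kcal/mol, as far as that span reaches from the median; such a margin covers the move from one level to the other and says nothing of the error left at the second. Worked on this step, -112.6 kcal/mol less 1.3 kcal/mol makes -113.9 kcal/mol; the calculation at ωB97M-V/def2-TZVP has -114.1 kcal/mol, a gap of 0.2 kcal/mol, inside the margin.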